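Of the two ring bonds that have to go, which has come further at the transition state?

The step as drawn: `CC(=O)N(C)C[C@@:5]1([N:6](C)C)[N:9]=[N:2]1>>CC(=O)N(C)C[C:5][N:6](C)C.[N:9]#[N:2]`. As drawn, from left to right, this step is a loss of dinitrogen from a diazirine to a carbene.

Reading the left side: the reactant holds a three-membered ring with a nitrogen-nitrogen double bond. C5 is the ring carbon; N9 and N2 are the ring nitrogens. C5 also carries a dimethylamino group through N6 and a methylene linked to the amide nitrogen. Two bonds break, C5-N9 and C5-N2, and none forms as drawn. N9-N2 is drawn double in the ring and triple in the dinitrogen on the right. C5-N6 is drawn single on both sides.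

Questions for later me: do the two ring bonds to C5 stretch alike? What bond order do N9-N2 and C5-N6 carry at the saddle point? What happens to the charge on C5? Where does the saddle point lie between the two ends, how high is it, and where does the step finish?

At the start of the path the ring has C5-N9 measuring 1.46 Å at the reactant end of the path and C5-N2 measuring 1.49 Å. Then the saddle point: C5-N9 at the transition state, 1.65 Å, is shorter than C5-N2, 1.96 Å.

For how far each bond has come, note that bond orders are Wiberg bond orders in the IAO basis and charges are IAO charges, at B3LYP-D3(BJ)/def2-SVP. The bond order of C5-N9 at the transition state, 0.76, is larger than that of C5-N2, 0.52. C5-N9 has made 20% of its change in bond order at the transition state, and C5-N2 has made 42% of its change in bond order. Comparing the two, C5-N2 is further along than C5-N9 at the transition state.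

The remaining two bonds carry a bond order of 2.23 for N9-N2 at the transition state and a bond order of 1.35 for C5-N6.

Now the ring carbon: the calculation has a charge of 0.22 e on C5 at the reactant end of the path, and then a charge of 0.06 e on C5 at the transition state.

Where does the saddle point lie? The transition state is early, and the path has a single stage.

How high is it? What follows is enthalpy at ωB97M-V/def2-TZVP on geometries from B3LYP-D3(BJ)/def2-SVP in the gas phase wherever nothing else is named, with each barrier counted from the reactant at its lowest located minimum. The climb comes out as a barrier of 17.6 kcal/mol in enthalpy above the reactant at its lowest located minimum at ωB97M-V/def2-TZVP//B3LYP-D3(BJ)/def2-SVP in the gas phase.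

And where does the step finish? It closes with a reaction energy in enthalpy between the separate, relaxed molecules of the two sides at ωB97M-V/def2-TZVP//B3LYP-D3(BJ)/def2-SVP in the gas phase that comes to -21.8 kcal/mol.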